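Which bonds change, and between which atoms, in the step `ClC=[C:1]=[O:8].O=[C:7]=[CH:5]F>>O=[C:7]1[O:8]/[C:1](=C/Cl)[C@H:5]1F`? The left side holds chloroketene, `[O:8]=[C:1]=CCl`, in which C1 is doubly bonded to O8 and to a carbon bearing chlorine and hydrogen, and fluoroketene, `O=[C:7]=[CH:5]F`, in which C5 bears fluorine and hydrogen and is doubly bonded to C7. The right side holds the single molecule `O=[C:7]1[O:8]/[C:1](=C/Cl)[C@H:5]1F`. The step drawn here, read from left to right, is a [2+2] cycloaddition of two ketenes to a 4-alkylidene beta-lactone (the diketene type). This product contains a four-membered ring. C5-C1 forms and joins the two ketenes at their carbons. C7-O8 forms and closes the ring. C5-C7 drops to a single bond, and C1-O8 drops to a single bond. In the product, C5 is a stereocentre bearing fluorine and hydrogen, C1 has an exocyclic double bond to the carbon bearing chlorine, and C7 is a carbonyl carbon. One set of geometries, optimised at B3LYP-D3(BJ)/def2-SVP, serves both levels; each reaction energy is taken between the separate, relaxed molecules of the two sides; the comparison is of electronic energies in the gas phase. For this step the calculation gives a reaction energy of -42.7 kcal/mol at M06-2X/def2-TZVP and of -43.8 kcal/mol at ωB97M-V/def2-TZVP: a shift of -1.1 kcal/mol. For this class (134 counted steps), the same change of level shifts the reaction energy by -1.9 kcal/mol in the median, by -2.5 kcal/mol to -1.3 kcal/mol in eight of ten; this step, not one of those counted, lies over that span. On a further step of the class, the estimate of the reaction energy at ωB97M-V/def2-TZVP is the value at M06-2X/def2-TZVP less 1.9 kcal/mol, give or take 0.6 kcal/mol (how far the span above reaches from its median); it is the shift's spread that the margin measures: how near either level comes to the true value is another matter. This step by the rule: -42.7 kcal/mol less 1.9 kcal/mol comes to -44.6 kcal/mol, where ωB97M-V/def2-TZVP gives -43.8 kcal/mol; 0.8 kcal/mol apart, outside the margin.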